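`C/[N+:1]([O-:8])=[CH:4]/C#N.C/[N:7]=[CH:6]/CC(F)(F)F`

Ring to keep in view: five reacting atoms, N1, O8, C6, N7 and C4. Here is the reaction as drawn: `C/[N+:1]([O-:8])=[CH:4]/C#N.C/[N:7]=[CH:6]/CC(F)(F)F>>C[N:1]1[O:8][C@@H:6](CC(F)(F)F)[N:7](C)[C@@H:4]1C#N`. As drawn, from left to right, this step is a 1,3-dipolar cycloaddition of a nitrone to an imine. The calculated path is the exo one.

Left side. One partner has a methyl group on N1, which carries a formal plus charge. N1 is double-bonded to C4 and single-bonded to O8, and O8 carries the formal minus charge. C4 holds the cyano group and one hydrogen. The other partner has a methyl group on N7, and N7 is double-bonded to C6. C6 holds one hydrogen and a methylene that leads to the trifluoromethyl group.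

Right side. Going round the ring: N1 to O8, O8 to C6, C6 to N7, N7 to C4, C4 back to N1. Both formal charges are gone. C4 now stands between the two nitrogens, N1 and N7, and C6 stands between O8 and N7. Each carbon keeps its group: the cyano group on C4, the methylene on C6. Each nitrogen keeps its methyl group.

Two bonds form in this step. C4-N7 forms between the nitrone carbon and the imine nitrogen. O8-C6 forms between the nitrone oxygen and the imine carbon. C4-N1 drops to a single bond, and N7-C6 drops to a single bond. N1 and O8 are joined by a single bond on both sides of the drawing.

Two conventions for everything below. For the energies, unless something else is named, barriers are counted from the complex of the two partners and given in electronic energy, in the gas phase, at B3LYP-D3(BJ)/def2-SVP. For the bonds, bond orders are Wiberg bond orders in the IAO basis.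

Take C4 with N7 and O8 with C6: how far apart are they, and at what energy? 4% into the stretch of the path in which the bonds change, the electronic energy at B3LYP-D3(BJ)/def2-SVP in the gas phase stands at 11.5 kcal/mol above the complex of the two partners; C4-N7 is 2.72 Å long (bond order 0.04), O8-C6 is 2.42 Å long (0.07).

Where does the transition state lie? The transition state is reached at 56% of the stretch of the path in which the bonds change. Now C4-N7 and O8-C6 again. 56% into the stretch of the path in which the bonds change, the electronic energy at B3LYP-D3(BJ)/def2-SVP in the gas phase stands at 25.9 kcal/mol above the complex of the two partners; C4-N7 is 2.11 Å long (bond order 0.38), O8-C6 is 1.91 Å long (0.47). The point at 56% of that stretch is not the path's end: its energy stands 34.8 kcal/mol above the minimum at the product end of the path. The calculation gives a reaction energy of -8.9 kcal/mol in electronic energy between the minima at the two ends of the path at B3LYP-D3(BJ)/def2-SVP in the gas phase.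

How high is the climb from the complex? The climb comes out as a barrier that comes to 25.9 kcal/mol in electronic energy above the complex of the two partners at B3LYP-D3(BJ)/def2-SVP in the gas phase. Beside it stands a barrier that comes to 26.7 kcal/mol in electronic energy above the complex of the two partners at ωB97M-V/def2-TZVP//B3LYP-D3(BJ)/def2-SVP in the gas phase.

How far have the two forming bonds come at the transition state? Early or late is judged here by the bond orders: on average the two forming bonds have come 44% of their way at the transition state (early under 40%, late over 60%), which makes it central; the place on the way, in per cent of the stretch, is a second measure. Along the path the bonds change in one stage.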